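An acetyl group, a methyl group and an isopropyl group sit on or next to the reacting atoms in this drawing: `CC(=O)[N-:8][N+:2](C)=[CH2:7].CC(C)[C:3]#[CH:9]>>CC(=O)[N:8]1[N:2](C)[CH2:7][C:3](C(C)C)=[CH:9]1`. As drawn, from left to right, this step is a 1,3-dipolar cycloaddition of an azomethine imine to an alkyne. The left-hand molecule, `[CH2:7]=[N+:2](C)[N-:8]C(C)=O`, is an open chain with two nitrogens next to each other. N8 carries the formal negative charge and the acetyl group, bonded through its carbonyl carbon. N2 carries the formal positive charge and the methyl group, and it is double-bonded to C7, a methylene end with two hydrogens. The right-hand molecule, `[CH:9]#[C:3]C(C)C`, has the triple bond C3-C9: C3 bears the isopropyl group, and C9 bears one hydrogen at the end of the chain. The product, `CC(=O)[N:8]1[CH:9]=[C:3](C(C)C)[CH2:7][N:2]1C`, is one neutral molecule, a five-membered ring with the two nitrogens side by side. Two new bonds close that ring: C7-C3 joins the methylene carbon to the alkyne carbon with the isopropyl group, and N8-C9 joins the nitrogen with the acetyl group to the alkyne carbon with the hydrogen. No bond between two atoms is gone on the product side. C7-N2 drops to a single bond, and C3-C9 is a double bond in the product. Both formal charges are gone. A reaction energy is the difference between the separate, relaxed molecules of the two sides; the energies are electronic, in the gas phase; one set of geometries, optimised at B3LYP-D3(BJ)/def2-SVP, serves both levels. The reaction energy of this step is -59.4 kcal/mol at M06-2X/def2-TZVP, -62.4 kcal/mol at ωB97M-V/def2-TZVP: a shift of -3.0 kcal/mol. Within the class, over 448 counted steps, the shift has its median at -3.5 kcal/mol; -4.1 kcal/mol to -2.6 kcal/mol holds eight of ten; this step, one of those counted, lies inside that span. For a further step in this class, take 3.5 kcal/mol off the value at M06-2X/def2-TZVP, and the result estimates that step's reaction energy at ωB97M-V/def2-TZVP, allowing 0.9 kcal/mol, that span's farthest reach from its median; the margin tells how well the one level can stand in for the other in this class, not how accurate either is. Applied to this step, the rule turns -59.4 kcal/mol into -62.9 kcal/mol (less 3.5 kcal/mol), where ωB97M-V/def2-TZVP gives -62.4 kcal/mol; the difference, 0.5 kcal/mol, is inside the margin; taken over unchanged, the value at M06-2X/def2-TZVP would lie 3.0 kcal/mol from the one at ωB97M-V/def2-TZVP.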